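`CC/[CH:6]=[C:7](\Cl)[C:3](=[OH+])[CH:9]=[CH2:5]`

A chlorine on C7, an ethyl group on C6 and a protonated carbonyl group at C3 are what can be read off first in `CC/[CH:6]=[C:7](\Cl)[C:3](=[OH+])[CH:9]=[CH2:5]>>CC[C@@H:6]1[CH2:5][CH+:9][C:3](O)=[C:7]1Cl`.

The step drawn here, read from left to right, is a Nazarov cyclisation.

The reactant is one open chain of five carbons with an ethyl group at its far end, and it carries one positive charge, drawn on the oxygen at C3. C3 holds that oxygen and is bonded to C7 on one side and to C9 on the other. C7 bears the chlorine and is double-bonded to C6, which carries one hydrogen and the ethyl group. C9 carries one hydrogen and is double-bonded to C5, a methylene end with two hydrogens and no other group on it.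

C5 and C6 are the two ends of the chain, and these are the atoms that join. C5-C6 forms, and it is the only new bond of the step. C5-C9 drops to a single bond. C7-C6 also drops to a single bond.

The product `CC[C@@H:6]1[CH2:5][CH+:9][C:3](O)=[C:7]1Cl` has a new five-membered ring made only of carbon, running through C5, C6, C7, C3 and C9. C6 is now a ring carbon that bears its hydrogen and the ethyl group, and C5 is a ring methylene. The positive charge is drawn on C9, which keeps one hydrogen. The oxygen on C3 is now a neutral hydroxyl group, and the ring double bond joins C3 to C7, which still bears the chlorine.

In this class one molecule passes through the saddle point; level, geometries and harmonic frequencies: B3LYP-D3(BJ)/def2-SVP, gas phase; both barriers count from the reactant at its lowest located minimum. Vibrations keep half a quantum each even at absolute zero: the zero-point energy; its change on the way to the saddle point goes into the barrier. A correction of -0.6 kcal/mol leads from 21.3 kcal/mol in electronic energy to 20.7 kcal/mol with zero-point energy. Four in five of 133 counted reactions of the class show a correction from -1.0 kcal/mol to -0.5 kcal/mol, median -0.8 kcal/mol. Among these reactions a correction of -0.8 kcal/mol brought the electronic barrier to the one with zero-point energy, within a margin of 0.3 kcal/mol, in at least four cases in five. For this reaction the median correction gives 20.5 kcal/mol, the computed barrier 20.7 kcal/mol: a gap of 0.2 kcal/mol, inside the margin.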